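`C[C:1](C)=[N:3][C:4](N)=[C:9](N)N`

Two methyl groups sit on C1, one amino group sits on C4 and two amino groups sit on C9 in the reaction `C[C:1](C)=[N:3][C:4](N)=[C:9](N)N>>C[C:1]1(C)[N:3]=[C:4](N)[C:9]1(N)N`. What changes in this step is this: a carbon-carbon bond forms, a carbon-nitrogen single bond becomes a double bond, a carbon-carbon double bond becomes a single bond and a carbon-nitrogen double bond becomes a single bond; the class of this step holds steps that start from one molecule, taken from a public data set and computed anew, that share one pattern of such changes with it. In the steps of one class the same bonds change and the same ones share an atom; the members have at most 10 non-hydrogen atoms.

What is the reactant? It is one molecule with an open chain of four atoms: C1 is joined to N3 by a double bond, N3 to C4 by a single bond, and C4 to C9 by a double bond. The chain ends at C1 and C9, and these two atoms share no bond as drawn.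

Which bonds change between these atoms? C9-C1 is the new bond, and it links the two ends of the chain. C4-C9 drops to a single bond, C4-N3 rises to a double bond, and C1-N3 drops to a single bond.

What is new in the product? It holds a four-membered ring with one nitrogen atom and one double bond in it. C1 and C9 are neighbours in that ring, and each now bears four single bonds: C1 to its two methyl groups, C9 to its two amino groups, and each to two ring atoms.

What shape do the reacting atoms take on the way? At the saddle point they form a ring of four atoms.

Counted from the minimum at the reactant end of the path: electronic energies, gas phase, geometries from B3LYP-D3(BJ)/def2-SVP throughout. The barrier of this step: 33.3 kcal/mol at B3LYP-D3(BJ)/def2-SVP; 34.4 kcal/mol at ωB97M-V/def2-TZVP; the move, +1.1 kcal/mol. Among the 289 steps of its class computed alike the median move is -0.8 kcal/mol; between -3.4 kcal/mol and +0.7 kcal/mol lie eight of ten: this step lies over the upper end of that span. A median move of -0.8 kcal/mol is less than the scatter around it: the allowance counts for more than the median; for a next step of this class computed alike, add the class's median to its barrier at B3LYP-D3(BJ)/def2-SVP and allow 2.6 kcal/mol either way for the barrier at ωB97M-V/def2-TZVP: it held in eight of ten or more of these steps. If nothing is added, this step's barrier at B3LYP-D3(BJ)/def2-SVP is 1.1 kcal/mol off the one at ωB97M-V/def2-TZVP; the sum with the median, 32.5 kcal/mol, is 1.9 kcal/mol off, within the allowance; on this step the median added makes the miss larger, not smaller; the allowance is the greater distance from the median to an end of the span, so a step past the end nearer the median may still lie within it. This step is one of the 289 steps counted.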